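At the reactant end of the path stand two small neutral molecules, the azide `CC(C)[N:2]=[N+:7]=[N-:6]` and the alkyne `C[C:1]#[CH:3]`. The azide chain runs N2, N7, N6, with the isopropyl group on N2, a formal plus charge on N7 and a formal minus charge on N6. The alkyne has a carbon-carbon triple bond between C3, which carries the hydrogen, and C1, which carries the methyl group. The whole step as drawn is `CC(C)[N:2]=[N+:7]=[N-:6].C[C:1]#[CH:3]>>CC(C)[n:2]1[n:7][n:6][c:1](C)[cH:3]1`. As drawn, from left to right, this step is a 1,3-dipolar cycloaddition of an azide to an alkyne.

Now read the two sides of the drawing against each other. N2-C3 forms and N6-C1 forms, and no atom leaves: the product holds every atom of both partners. The drawn product has a five-membered ring of three nitrogens and two carbons. Walking around that ring from N2, the atoms come in the order N7, N6, C1, C3, and C3 closes back onto N2. The isopropyl group stays on N2, the methyl group stays on C1 and the hydrogen stays on C3. Anyone with this pair in hand wants to know how the two new bonds get made and what the step costs.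

One ground rule for the energies: the level here is B3LYP-D3(BJ)/def2-SVP in the gas phase and the kind of energy electronic energy, save where another is named; a barrier is measured from the complex of the two partners. One for the bonds: bond orders are Wiberg bond orders in the IAO basis.

Take the pairs N2 with C3 and N6 with C1: in the calculation, once 2% of the stretch of the path in which the bonds change lies behind, the electronic energy at B3LYP-D3(BJ)/def2-SVP in the gas phase has come to 12.7 kcal/mol above the complex of the two partners; N2-C3 measures 2.42 Å (bond order 0.08), N6-C1 measures 2.55 Å (0.07). Keep an eye on the same four atoms, N2, C3, N6 and C1, as the path goes on.

Where does the transition state lie? The transition state lies at 29% of the stretch of the path in which the bonds change. The climb to that point comes out as a 19.4 kcal/mol barrier above the complex of the two partners, in electronic energy at B3LYP-D3(BJ)/def2-SVP in the gas phase. Right beside it stands a 23.6 kcal/mol barrier above the complex of the two partners, in electronic energy at ωB97M-V/def2-TZVP//B3LYP-D3(BJ)/def2-SVP in the gas phase. Seen whole, the path has a single stage.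

How far have the two new bonds got at the top of the climb? At the transition state the two forming bonds stand, on average, at 22% of their change in bond order; under 40% counts as early and over 60% as late, so it is early; the per cent of the stretch measures something else, the place on the way. And which of N2-C3 and N6-C1 has come further there? At the transition state, N2-C3 and N6-C1 are about equally far along.

Do the two bonds change one after the other, or side by side? Along the path N2-C3 and N6-C1 change together. Where does each of them pass the middle of its change? N2-C3 has made half of its change by 53% of the stretch of the path in which the bonds change, and N6-C1 has made half of its change by 55% of that stretch.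

Then look again at the pairs N2 with C3 and N6 with C1: on the computed path, once 51% of the stretch of the path in which the bonds change lies behind, the electronic energy at B3LYP-D3(BJ)/def2-SVP in the gas phase has come to 10.7 kcal/mol above the complex of the two partners; N2-C3 measures 1.95 Å (bond order 0.60), N6-C1 measures 1.94 Å (0.62).

From the point at 51% of that stretch the energy has 80.2 kcal/mol yet to fall to the minimum at the product end of the path. The calculation gives a reaction energy of -69.5 kcal/mol between the minima at the two ends of the path, in electronic energy at B3LYP-D3(BJ)/def2-SVP in the gas phase.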